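`O=[C:5]=[CH:6]Cl.CC(Cl)=[C:8]=[O:3]`

Which bonds among C6, C8, C5 and O3 have to be made or changed in `O=[C:5]=[CH:6]Cl.CC(Cl)=[C:8]=[O:3]>>C/C(Cl)=[C:8]1/[C@H:6](Cl)[C:5](=O)[O:3]1`?

The step drawn here, read from left to right, is a [2+2] cycloaddition of two ketenes to a 4-alkylidene beta-lactone (the diketene type).

The bonds to be made are C6-C8 and C5-O3, and each of them joins an atom of one ketene to an atom of the other. C6-C5 drops to a single bond, and C8-O3 drops to a single bond. No bond breaks in the step as drawn: every atom of both reactants keeps the neighbours it has in its ketene.

The ketene `O=[C:5]=[CH:6]Cl` supplies C5 and C6. C5 is its middle carbon, doubly bonded to an unlabelled oxygen on one side and to C6 on the other. C6 is its end carbon and bears one hydrogen and one chlorine. The ketene `CC(Cl)=[C:8]=[O:3]` supplies C8 and O3. C8 is its middle carbon, doubly bonded to O3 on one side and to an unlabelled carbon on the other, and that unlabelled carbon bears a methyl group and a chlorine.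

The pairing is crosswise: the end carbon C6 meets the middle carbon C8, and the middle carbon C5 meets the end oxygen O3. The unlabelled oxygen on C5 gains no new bond, and the double bond from C8 to the unlabelled carbon stays in place.

The product `C/C(Cl)=[C:8]1\[O:3][C:5](=O)[C@H:6]1Cl` holds a new four-membered ring of C8, C6, C5 and O3. C6 now bears hydrogen and chlorine and is a stereocentre; C5 is the lactone carbonyl carbon, with its oxygen outside the ring; C8 carries the exocyclic double bond, drawn with one defined geometry.

B3LYP-D3(BJ)/def2-SVP, gas phase, for energies, geometries and harmonic frequencies alike; in this class two molecules meet at the saddle point, and both barriers count from the separated molecules.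

Vibrations keep half a quantum each even at absolute zero: the zero-point energy; its change on the way to the saddle point goes into the barrier.

This reaction's barrier: 13.7 kcal/mol in electronic energy, 14.4 kcal/mol with zero-point energy; the correction is +0.7 kcal/mol.

272 reactions of the class are counted: their median correction is +1.3 kcal/mol, and four of five run from +0.8 kcal/mol to +1.9 kcal/mol.

For a further reaction of the class: its electronic barrier plus 1.3 kcal/mol, margin 0.6 kcal/mol: enough in at least four of five counted reactions.

For this reaction the sum is 15.0 kcal/mol, the computed barrier 14.4 kcal/mol: a gap of 0.6 kcal/mol, inside the margin.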